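What could the forecaster see, and what could it not? It had the drawn structures and the two bonds that change; it had no number of the calculation. The reaction as drawn is `c1cc(S(C)(=O)=O)ccc1-n1cn[c:3]([Cl:6])c1-c1ccc(C)c(F)c1.c1ccc[n-:9]1>>O=S(=O)(C)c1ccc(cc1)-n1cn[c:3](c1-c1ccc(C)c(c1)F)-[n:9]1cccc1.[Cl-:6]`. The change drawn is an attack of an anionic nucleophile at a halogen-bearing aromatic carbon. The substrate carries a five-membered ring with two nitrogens. C3 belongs to that ring and bears Cl6, and N9 is the charged nitrogen of the pyrrolide. On the right of the arrow, C3 bears N9 and chloride stands apart: C3-N9 forms and C3-Cl6 breaks.

From these structures alone, what could be argued? The forecaster reasoned that this ring should be a poor partner, with the neighbouring ring nitrogen helping only inductively. It expected the sulfonyl-bearing aryl group to offer only modest help. The forecaster judged pyrrolide a weak nucleophile. It expected a single displacement, with chloride departing as the nitrogen arrives. It pictured a strongly distorted ring at the saddle point, in a fairly advanced structure. It expected C3-N9 to be clearly longer there than a finished bond, and it expected C3-Cl6 to be clearly stretched. It reasoned that poor activation and a weak nucleophile should both raise the barrier.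

Before any number can be trusted, where does it come from? OrbMol v2 (a neural network potential) supplied both geometries and energies. For everything below, numbers mean gas-phase free energy (1 atm, 298 K, Grimme's treatment of low modes), measured from the complex of the two partners, unless noted.

How high is the climb? The computation gives a 33.2 kcal/mol barrier. The blind forecast of 30.0 kcal/mol for the barrier lies 3.2 kcal/mol under the calculated value. And the balance of the whole step? Here the products come with a reaction energy that comes to -20.6 kcal/mol from start to end of the path, where the products stay together as one complex. The path began from a single starting conformer.

What bonding does the saddle point carry? GFN2-xTB supplied charges and Wiberg bond orders. The optimised structure has a C3-N9 bond order of 0.40 at the transition state, beside a C3-Cl6 bond order of 0.93. What of the charge on the two partners? The pyrrolide has given up charge at the transition state, and the substrate has taken up charge at the transition state.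

That leaves the distances, and each needs a reference. For the new bond, the product supplies C3-N9 at 1.40 Å at the product end. The saddle point shows C3-N9 at 1.96 Å in the transition state. The forecast of 1.80 Å for C3-N9 is 0.16 Å shorter than the calculated value.

And the bond that breaks? The reactant side supplies C3-Cl6 at 1.72 Å at the reactant end of the path. The saddle point has C3-Cl6 of length 1.76 Å at the saddle point. The guess of 2.15 Å for C3-Cl6 is 0.39 Å longer than the calculated value. The potential approximates ωB97M-V/def2-TZVPD. The energy of the saddle point was lowered by three tenths of a kcal/mol, to match DFT on related steps.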